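In the reaction `[CH2:4]=[N+:3]=[N-:7].CN(C)[CH:6]=[CH2:2]>>CN(C)[C@H:6]1[N:7]=[N:3][CH2:4][CH2:2]1`, the dimethylamino group sits on C6 of the alkene, with its nitrogen bonded directly to that carbon, and C6 also carries one hydrogen. C2, the other alkene carbon, is a methylene end with two hydrogens. In the diazo compound, C4 is likewise a methylene end with two hydrogens, and it is bonded to N3, the central nitrogen, which carries the formal positive charge. N7, the terminal nitrogen, carries the formal negative charge and bears no substituent.

The step drawn here, read from left to right, is a 1,3-dipolar cycloaddition of a diazo compound to an alkene.

The diazo compound supplies a chain of three atoms, C4, N3 and N7, and the alkene supplies two, C2 and C6. Each end of the chain bonds to one alkene carbon. C4-C2 forms between the two methylene ends, and N7-C6 forms between the terminal nitrogen and the carbon with the dimethylamino group. As drawn, two bonds form in the same step. C4-N3 drops to a single bond, and C2-C6 drops to a single bond. Between N3 and N7 a double bond is drawn on both sides of the arrow. At the saddle point, C4, C2, C6, N7 and N3 form a ring of five atoms. The dimethylamino group and its two methyl groups keep all their bonds as drawn.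

The product is a five-membered ring in which two adjacent nitrogens are joined by a double bond, and the formal charges of the diazo group are gone. C6 is now a stereocentre, bearing the dimethylamino group and one hydrogen between N7 and C2.

Both barriers count from the separated molecules, at B3LYP-D3(BJ)/def2-SVP, with geometries and harmonic frequencies of that level, as ideal gases at 298.15 K and 1 atm each; in this class two molecules meet at the saddle point. From electronic to Gibbs free energy a barrier adds three changes: zero-point energy, thermal enthalpy, and entropy times minus the temperature. 15.6 kcal/mol in electronic energy, 28.6 kcal/mol in free energy: a correction of +13.0 kcal/mol. The entropy term alone comes to +12.0 kcal/mol: at the saddle point two molecules move as one unit, and free motion has turned into vibration. In the 641 reactions counted for this class the median correction is +14.4 kcal/mol, four in five from +13.4 kcal/mol to +15.5 kcal/mol; here it lies under that range. Adding 14.4 kcal/mol to the electronic barrier of each of these reactions gave the one in free energy to within 1.1 kcal/mol in at least four cases in five: the margin to keep. Here: 30.0 kcal/mol by the sum, 28.6 kcal/mol by the calculation: 1.4 kcal/mol apart, outside the margin.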